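The reactant `COc1cnc[nH]1` is a five-membered ring built from three carbons and two nitrogens. With labels it is written `CO[c:5]1[cH:2][n:1][cH:3][nH:6]1`. C5 carries a methoxy group and is bonded in the ring to N6 and to C2. N6 bears a hydrogen and is bonded to C3, a ring carbon with one hydrogen that sits between the two nitrogens. N1 has no substituent outside the ring and links C3 to C2. The product `[H]/[N:6]=[C:5](\OC)[CH:2]=[N+:1]=[CH-:3]` is an open chain. As drawn, C3-N6 breaks, and the ring opens at that place. C5-N6 rises to a double bond, so the methoxy group ends up on the carbon of an imine whose nitrogen keeps its hydrogen. C5-C2 drops to a single bond, and C2-N1 rises to a double bond. The drawn product carries a formal positive charge on N1 and a formal negative charge on C3, the chain end. No atom moves from one partner to another. The reacting atoms form a ring of five at the transition state.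

The forecaster reasoned that the cost would be set by giving up the cyclic stabilization of the ring and by creating a charge-separated open chain. It reasoned that the methoxy group on C5 should soften this cost through donation into the new imine, and that it would do nothing for the negative end at C3. The forecaster held that the barrier should lie above the energy of an already costly product. The forecaster inferred that the transition state would therefore look like the open chain, with the breaking bond already stretched and the charges developed. The forecaster argued that the remaining electrons should reorganize as the one bond stretches, so that no hidden intermediate would be expected on the way.

An energy scale is needed to follow the path: the level is B3LYP-D3(BJ)/def2-SVP in the gas phase and the energies are given in electronic energy, unless something else is named; a barrier is counted from the minimum at the reactant end of the path. For the bond itself, the charges are IAO charges and the bond orders are of Wiberg's kind, in the IAO basis. The quantity to watch is the separation of C3 from N6 and what remains of the bond between them. On the way up, at 23% of the stretch of the path in which the bonds change the electronic energy at B3LYP-D3(BJ)/def2-SVP in the gas phase is 30.0 kcal/mol above the minimum at the reactant end of the path, with C3-N6 at 1.74 Å (bond order 0.90). The next thing to look for is the top of the profile and the state of the same bond there. The calculation finds that at 81% of that stretch the energy is 58.0 kcal/mol, with C3-N6 at 2.48 Å (bond order 0.21). Where does the transition state lie? In the calculation the transition state lies at 81% of the stretch of the path in which the bonds change. On its position, the blind forecast that the transition state would be late holds: judged by how far the bond changes have come, the transition state is late. On the shape of the profile, the forecast that the path would run in one stage holds: the path has a single stage. For the climb the calculation gives a barrier of 58.0 kcal/mol in electronic energy above the minimum at the reactant end of the path at B3LYP-D3(BJ)/def2-SVP in the gas phase. A single-point energy on the same geometries gives a barrier of 62.2 kcal/mol in electronic energy above the minimum at the reactant end of the path at ωB97M-V/def2-TZVP//B3LYP-D3(BJ)/def2-SVP in the gas phase. On the height of the climb, the blind forecast of 65.0 kcal/mol for the barrier in electronic energy above the minimum at the reactant end of the path at B3LYP-D3(BJ)/def2-SVP in the gas phase came out 7.0 kcal/mol too high.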